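Which bonds have to be made and broken, and between which labelled atoms, in the step `OC/[CH:7]=[CH:8]/[CH2:6][O:4][C:2](C(F)(F)F)=[NH:1]>>OC[C@H:7]([NH:1][C:2](C(F)(F)F)=[O:4])[CH:8]=[CH2:6]`? The step drawn here, read from left to right, is a [3,3]-sigmatropic rearrangement of an allylic imidate to an amide (the Overman type). The bond to be made is N1-C7, and the bond to be broken is O4-C6. The reactant `[NH:1]=[C:2]([O:4][CH2:6]/[CH:8]=[CH:7]/CO)C(F)(F)F` is an allylic imidate built on a chain of four carbons. In it O4 joins C2 to the methylene carbon C6, and C2 carries the trifluoromethyl group and a double bond to N1, which bears one hydrogen. C6 is attached to C8, C8 is joined to C7 by a double bond drawn trans, and C7 carries a hydroxymethyl group. The product `[CH2:6]=[CH:8][C@H:7](CO)[NH:1][C:2](=[O:4])C(F)(F)F` is an amide in which N1 is bonded to C2 and to C7. C2-O4 rises to a double bond, the carbonyl of the amide, and N1-C2 drops to a single bond. C6-C8 rises to a double bond, with C6 as a terminal methylene end, and C8-C7 drops to a single bond. C7, an alkene carbon in the reactant, is a stereocentre in the product, drawn with a defined configuration, and bears one hydrogen, the hydroxymethyl group, N1 and C8. All energies are electronic energies in the gas phase; each reaction energy is taken between the reactant and the product, each at its lowest located minimum; the two levels differ in how the energy is computed, not in the structures: the geometries are those of B3LYP-D3(BJ)/def2-SVP. This step's reaction energy reads -21.6 kcal/mol at B3LYP-D3(BJ)/def2-SVP and -19.1 kcal/mol at B3LYP-D3(BJ)/def2-TZVP, a shift of +2.5 kcal/mol. Over 279 counted steps of this class, shifts run from +0.6 kcal/mol to +2.5 kcal/mol in eight cases of ten, with a median of +1.6 kcal/mol; this step is among those counted and lies at the upper end of that span. On a further step of the class, the class's rule gives that step's reaction energy at B3LYP-D3(BJ)/def2-TZVP as the one at B3LYP-D3(BJ)/def2-SVP plus 1.6 kcal/mol, with a margin of 1.0 kcal/mol, that span's farthest reach from its median; what the margin covers is the shift's spread among the counted steps, not the error of either level. For this step the rule yields -21.6 kcal/mol plus 1.6 kcal/mol, that is -20.0 kcal/mol, where B3LYP-D3(BJ)/def2-TZVP gives -19.1 kcal/mol, a gap of 0.9 kcal/mol, inside the margin.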